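In `Fc1ccccc1/[N:9]=[CH:3]/[O:2][c:5]1ccccc1>>Fc1ccccc1[N:9]([CH:3]=[O:2])[c:5]1ccccc1`, which bonds change, how far does the computed barrier of this step shift, and what margin belongs on a further step of its class?

C5-N9 has to be made and C5-O2 has to be broken. The step drawn here, read from left to right, is a Chapman rearrangement.

The reactant is a phenyl formimidate. Its C3 carries one hydrogen, a single bond to O2 and a double bond to N9. O2 links C3 to C5, a ring carbon of an unsubstituted phenyl group. N9 bears a second ring, a fluorophenyl group, with the fluorine on the ring carbon next to the one bonded to N9. In the reactant, N9 has two bonded neighbours: C3 and that ring carbon. The product is a formamide, and N9 has three bonded neighbours there: C3, the fluorophenyl group and the phenyl group. C5 passes from O2 to N9, and the phenyl group stands on nitrogen in the product. C3-N9 drops to a single bond. O2-C3 rises to a double bond, and O2 becomes the carbonyl oxygen of the formamide, bonded to C3 alone. Reactant and product are isomers, each a single molecule, and neither carries a formal charge.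

Nothing was optimised in a solvent model: the gas-phase geometries are kept, and the energy in such a model is computed on them as they are; every barrier here is an electronic energy at B3LYP-D3(BJ)/def2-SVP; barriers are heights above the reactant at its lowest located minimum. From the gas phase to a conductor-like polarizable continuum model of acetonitrile this step's barrier goes from 43.1 kcal/mol to 42.5 kcal/mol, a shift of -0.6 kcal/mol with the change of medium. Among the steps counted for the class, 151 in all, the shift of the barrier has -2.1 kcal/mol as its median and -3.5 kcal/mol to -1.1 kcal/mol as the span of eight in ten; this step is one of the counted; it lies above that span. Turning to a further step of this class, take 2.1 kcal/mol off the value in the gas phase, and the result estimates that step's barrier in the conductor-like model of acetonitrile, in most cases within 1.4 kcal/mol, the span's greatest distance from the median; the margin is on the shift alone, not on how true the continuum model is; with 1.4 kcal/mol of margin on 2.1 kcal/mol, eight cases of ten share the sign of the shift, while its size runs from -3.5 kcal/mol to -1.1 kcal/mol. Taking this step as the case, 43.1 kcal/mol less 2.1 kcal/mol is 41.0 kcal/mol; in the conductor-like model of acetonitrile the calculation finds 42.5 kcal/mol; the gap, 1.5 kcal/mol, lies outside the margin; the barrier in the gas phase, left as it is, lies 0.6 kcal/mol from the value computed in the conductor-like model of acetonitrile: nearer than the rule's estimate.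

How often such an estimate holds was counted on some computed cases of the class; for further cases it may hold less often.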